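I start with the reactant, `N[C:7]1=[CH:5]C[N:8]=[C:3]1N`, and read what is drawn. It is a five-membered ring. C3 bears an amino group and is double-bonded to the ring nitrogen N8. C7 sits next to C3, bears the second amino group, and is double-bonded to C5. C5 carries one hydrogen. A methylene carbon links C5 and N8. With labels the step is `N[C:3]1=[N:8]C[CH:5]=[C:7]1N>>N[C:3]1=[C:7](N)[CH:5]2C[N:8]12`.

Now the product, `N[C:7]1=[C:3](N)[N:8]2C[CH:5]12`. C5-N8 forms. C7-C5 drops to a single bond. C3-C7 rises to a double bond. C3-N8 drops to a single bond. I check the rings as drawn. N8, the methylene carbon and C5 make a three-membered ring. C3, C7, C5 and N8 make a four-membered ring. The two rings share the new bond. Both amino groups stay where they were.

What would one expect from this alone? The forecaster reasoned that N8, C3, C7 and C5 form a conjugated four-atom chain that would close at its two ends. It reasoned that the ring would force the ends to close in the unfavourable sense, so the closure should be costly. It thought that the amino groups would stabilise the starting diene by conjugation and would give the product a small return. The forecaster concluded that the product should lie well above the reactant, so the transition state was expected to be late. It expected no intermediate, no proton transfer and no second event, so the path should run in one stage. The barrier was expected to be a costly one.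

Now I walk the path. I need conventions before any number. For the energies, the level is B3LYP-D3(BJ)/def2-SVP in the gas phase and the energies are given in electronic energy, unless something else is named; a barrier is counted from the minimum at the reactant end of the path. For the bonding, by bond order is meant the Wiberg bond order in the IAO basis.

I watch the gap between C5 and N8 across the ring. I go to the top of the profile and look at that contact there. In the calculation, 27% into the stretch of the path in which the bonds change, the electronic energy at B3LYP-D3(BJ)/def2-SVP in the gas phase stands at 85.9 kcal/mol above the minimum at the reactant end of the path; C5-N8 is 1.93 Å long (bond order 0.53). Where is the saddle point on this stretch? I place it: the transition state lies at 27% of the stretch of the path in which the bonds change. On the question of position, the blind forecast that the transition state would be late does not hold: judged by how far the bond changes have come, the transition state is central.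

I note the height. The path's own level yields a barrier in electronic energy above the minimum at the reactant end of the path at B3LYP-D3(BJ)/def2-SVP in the gas phase that comes to 85.9 kcal/mol. A single-point check on the same geometries returns a barrier in electronic energy above the minimum at the reactant end of the path at ωB97M-V/def2-TZVP//B3LYP-D3(BJ)/def2-SVP in the gas phase that comes to 84.8 kcal/mol. Against that height, the blind forecast of 52.0 kcal/mol for the barrier in electronic energy above the minimum at the reactant end of the path at B3LYP-D3(BJ)/def2-SVP in the gas phase came out 33.9 kcal/mol too low.

I move on toward the product end. What is left to look at? The same contact, C5-N8, and the energy that goes with it. Close to the end of the stretch, 91% into the stretch of the path in which the bonds change, the electronic energy at B3LYP-D3(BJ)/def2-SVP in the gas phase stands at 74.6 kcal/mol above the minimum at the reactant end of the path; C5-N8 is 1.63 Å long (bond order 0.86).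

One question remains: how many stages does the path have? The blind forecast that the path would run in one stage holds: the path has a single stage.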